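Which bonds have to be made and broken in `C[C:4]1=[C:5](C=O)[C@H:6]2CC[C@@H:2]1[C:3]2=[O:7]>>C[C:4]1=[CH:2]CC[CH:6]=[C:5]1C=O.[C-:3]#[O+:7]`, and what is each molecule on the two sides?

The bonds to be broken are C6-C3 and C2-C3, both at C3; C6-C5 rises to a double bond, C4-C2 rises to a double bond, and C5-C4 drops to a single bond.

As drawn, from left to right, this step is a cheletropic loss of carbon monoxide from a cyclic ketone to a diene.

Let us take the left side. The ketone is a bridged bicycle, and its carbonyl carbon C3, which carries O7, forms a bridge of a single atom between the bridgehead carbons C2 and C6. Each bridgehead carries one hydrogen. Two further bridges join C2 and C6: one is a pair of methylene groups, and the other is made of C4 and C5, which are doubly bonded to each other, with C2 attached to C4 and C6 attached to C5. C4 bears a methyl group and C5 bears a formyl group.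

Two molecules stand on the right. The first is the diene, a ring of six carbon atoms. C2 and C6 are the end carbons of its diene unit, and C4 and C5 are the inner carbons. The second is carbon monoxide, made of C3 and O7. C3-O7 is drawn double in the ketone and triple here, with a formal negative charge on C3 and a formal positive charge on O7.

Electronic energies in the gas phase are used throughout; each reaction energy is taken between the separate, relaxed molecules of the two sides; one set of geometries, optimised at B3LYP-D3(BJ)/def2-SVP, serves both levels. For this step the calculation gives a reaction energy of 12.1 kcal/mol at B3LYP-D3(BJ)/def2-SVP and of 6.8 kcal/mol at B3LYP-D3(BJ)/def2-TZVP; the shift is -5.3 kcal/mol. Among the 454 steps counted for this class, the same change of level shifts the reaction energy by -6.3 kcal/mol in the median, by -6.9 kcal/mol to -5.6 kcal/mol in eight of ten; this step is among those counted and lies over that span. For a further step of this class, the estimate of the reaction energy at B3LYP-D3(BJ)/def2-TZVP is the value at B3LYP-D3(BJ)/def2-SVP less 6.3 kcal/mol; the margin is 0.7 kcal/mol, that span's farthest reach from its median; the margin is on the shift between the two levels alone, not on how accurate either level is. Applied to this step, the rule turns 12.1 kcal/mol into 5.8 kcal/mol (less 6.3 kcal/mol), where B3LYP-D3(BJ)/def2-TZVP gives 6.8 kcal/mol; the difference, 1.0 kcal/mol, is outside the margin.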